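Two bonds have to be made in `CC[N:6]=[N+:4]=[N-:1].CCS(=O)(=O)[C:2]#[N:3]>>CCS(=O)(=O)[c:2]1[n:6](CC)[n:4][n:1][n:3]1`: N6-C2 and N1-N3. The drawing marks no bond that breaks outright. N6 is the azide nitrogen that carries the ethyl group, N1 is the terminal nitrogen of the azide, and N4 stands between them with the formal positive charge. C2 is the cyano carbon, bonded to the sulfur of the ethylsulfonyl group, and N3 is the cyano nitrogen. Each new bond joins one end of the azide unit to one end of the cyano group. The product holds a five-membered ring of one carbon and four nitrogens, running C2, N6, N4, N1, N3, with the ethyl group on N6 and the sulfonyl group on C2. The step drawn here, read from left to right, is a 1,3-dipolar cycloaddition of an organic azide to a nitrile.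

The saddle point of this step and the minima on both sides were optimised at B3LYP-D3(BJ)/def2-SVP; B3LYP/def2-SVP and PBE0-D3(BJ)/def2-SVP enter as single points on those geometries. What does the dispersion term do to the barrier of this one saddle point? What does the change to PBE0-D3(BJ)/def2-SVP do to it? And how high is the barrier at each level? What follows is electronic energy at B3LYP-D3(BJ)/def2-SVP in the gas phase wherever nothing else is named, with each barrier counted from the separated molecules.

At B3LYP-D3(BJ)/def2-SVP, in electronic energy, the D3(BJ) dispersion term lowers the barrier, counted from the separated molecules, by 7.4 kcal/mol. A second shift concerns the remaining single point. In electronic energy in the gas phase, the change from B3LYP-D3(BJ)/def2-SVP to PBE0-D3(BJ)/def2-SVP//B3LYP-D3(BJ)/def2-SVP moves the barrier, counted from the separated molecules, by 0.5 kcal/mol, which counts as about the same.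

With the direction and size of each shift in hand, the barriers themselves come next. For the saddle point as optimised, the calculation arrives at a barrier in electronic energy above the separated molecules at B3LYP-D3(BJ)/def2-SVP in the gas phase that comes to 4.3 kcal/mol. Taking the dispersion term away leaves a barrier in electronic energy above the separated molecules at B3LYP/def2-SVP//B3LYP-D3(BJ)/def2-SVP in the gas phase that comes to 11.7 kcal/mol. The remaining single point returns a barrier in electronic energy above the separated molecules at PBE0-D3(BJ)/def2-SVP//B3LYP-D3(BJ)/def2-SVP in the gas phase that comes to 3.8 kcal/mol.

One more question concerns the step as a whole: how much energy separates the azide and the nitrile, taken apart, from the product? The level of the geometries yields a reaction energy in electronic energy between the separate, relaxed molecules of the two sides at B3LYP-D3(BJ)/def2-SVP in the gas phase that comes to -45.6 kcal/mol. Next comes a reaction energy in electronic energy between the separate, relaxed molecules of the two sides at B3LYP/def2-SVP//B3LYP-D3(BJ)/def2-SVP in the gas phase that comes to -38.2 kcal/mol. The third entry is a reaction energy in electronic energy between the separate, relaxed molecules of the two sides at PBE0-D3(BJ)/def2-SVP//B3LYP-D3(BJ)/def2-SVP in the gas phase that comes to -54.6 kcal/mol. Outside that comparison, ωB97M-V/def2-TZVP, which benchmarks usually find more accurate, gives this step a barrier of 13.4 kcal/mol on the same geometries. ωB97M-V/def2-TZVP also gives this step a reaction energy of -43.8 kcal/mol, though there it is not clearly the better level.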